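`CC(=O)[N:7]=[S@:2](C)[CH2:8][CH:4]=[CH2:1]`

A: Look at the sulfur. S2 carries a methyl group, a double bond to N7, and the allyl chain through its methylene carbon C8. N7 bears an acetyl group. C1 is the alkene carbon at the other end of that chain, with C4 between it and C8. The step as drawn is `CC(=O)[N:7]=[S@:2](C)[CH2:8][CH:4]=[CH2:1]>>CC(=O)[N:7]([CH2:1][CH:4]=[CH2:8])[S:2]C`.

B: What changes between the two sides?

A: C1-N7 forms and C8-S2 breaks. C1-C4 and S2-N7 each drop to a single bond, and C4-C8 rises to a double bond. The methyl group stays on S2, and the acetyl group stays on N7.

A: As drawn, from left to right, this step is a [2,3] rearrangement of an allyl sulfilimine to an N-allyl sulfenamide.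

B: Where was the geometry found?

A: The saddle point and the minima on both sides were optimised at B3LYP-D3(BJ)/def2-SVP. Each other level here is a single point on those geometries.

B: Then what is open? How high is the barrier, what is the reaction energy, and how far do those numbers differ from level to level?

A: Begin with the level of the optimisation. The level is B3LYP-D3(BJ)/def2-SVP in the gas phase and the energies are given in electronic energy, unless something else is named; a barrier is counted from the reactant at its lowest located minimum. The step has a 13.8 kcal/mol barrier in electronic energy above the reactant at its lowest located minimum at B3LYP-D3(BJ)/def2-SVP in the gas phase. It comes with a reaction energy of -27.9 kcal/mol in electronic energy between the separate, relaxed molecules of the two sides at B3LYP-D3(BJ)/def2-SVP in the gas phase.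

B: Change the basis set alone. What comes out?

A: That single point has a 17.7 kcal/mol barrier in electronic energy above the reactant at its lowest located minimum at B3LYP-D3(BJ)/def2-TZVP//B3LYP-D3(BJ)/def2-SVP in the gas phase. Going from B3LYP-D3(BJ)/def2-SVP to B3LYP-D3(BJ)/def2-TZVP//B3LYP-D3(BJ)/def2-SVP, in electronic energy in the gas phase, raises the barrier, counted from the reactant at its lowest located minimum, by 3.9 kcal/mol. The same single point carries a reaction energy of -18.8 kcal/mol in electronic energy between the separate, relaxed molecules of the two sides at B3LYP-D3(BJ)/def2-TZVP//B3LYP-D3(BJ)/def2-SVP in the gas phase.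

B: Now another functional, on the basis set of the optimisation?

A: This level shows a 17.1 kcal/mol barrier in electronic energy above the reactant at its lowest located minimum at PBE0-D3(BJ)/def2-SVP//B3LYP-D3(BJ)/def2-SVP in the gas phase. Going from B3LYP-D3(BJ)/def2-SVP to PBE0-D3(BJ)/def2-SVP//B3LYP-D3(BJ)/def2-SVP, in electronic energy in the gas phase, raises the barrier, counted from the reactant at its lowest located minimum, by 3.3 kcal/mol. The step there comes with a reaction energy of -27.6 kcal/mol in electronic energy between the separate, relaxed molecules of the two sides at PBE0-D3(BJ)/def2-SVP//B3LYP-D3(BJ)/def2-SVP in the gas phase.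

B: And the third functional, which appears with two basis sets?

A: On the first basis set, the calculation shows a 21.3 kcal/mol barrier in electronic energy above the reactant at its lowest located minimum at ωB97X-D/6-311+G(d,p)//B3LYP-D3(BJ)/def2-SVP in the gas phase. Going from B3LYP-D3(BJ)/def2-SVP to ωB97X-D/6-311+G(d,p)//B3LYP-D3(BJ)/def2-SVP, in electronic energy in the gas phase, raises the barrier, counted from the reactant at its lowest located minimum, by 7.5 kcal/mol. Beside that barrier stands a reaction energy of -25.2 kcal/mol in electronic energy between the separate, relaxed molecules of the two sides at ωB97X-D/6-311+G(d,p)//B3LYP-D3(BJ)/def2-SVP in the gas phase.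

B: And on the second?

A: There the step has a 24.0 kcal/mol barrier in electronic energy above the reactant at its lowest located minimum at ωB97X-D/def2-TZVP//B3LYP-D3(BJ)/def2-SVP in the gas phase. Going from B3LYP-D3(BJ)/def2-SVP to ωB97X-D/def2-TZVP//B3LYP-D3(BJ)/def2-SVP, in electronic energy in the gas phase, raises the barrier, counted from the reactant at its lowest located minimum, by 10.2 kcal/mol. The two sides stand at a reaction energy of -20.7 kcal/mol in electronic energy between the separate, relaxed molecules of the two sides at ωB97X-D/def2-TZVP//B3LYP-D3(BJ)/def2-SVP in the gas phase.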